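In `C(#N)c1[c:6](c(cc(c1)C(=O)N1CC=CC1)Br)[O-:1].c1cc(F)ccc1[CH2:3][Br:5]>>N#Cc1cc(C(=O)N2CC=CC2)cc([c:6]1[O:1][CH2:3]c1ccc(cc1)F)Br.[Br-:5]`, oxygen O1 carries the formal negative charge and sits on ring carbon C6. The two ring neighbours of C6 bear a cyano group and a bromine atom, and the ring position across from C6 holds an amide carbonyl group. In the other partner, C3 is a methylene carbon that holds Br5 and a benzene ring with a fluorine atom across from it. The change drawn is a substitution of halide by an aryloxide. As drawn, O1-C3 forms and C3-Br5 breaks, and C3 is the one carbon that takes part in both bond changes. The substrate is an anion and the fluorobenzyl bromide is neutral; on the product side, the charge stands on the bromide ion.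

How far apart are the three atoms O1, C3 and Br5 at the saddle? The reactant has C3-Br5 of length 1.98 Å at the reactant end, and the saddle point shows lengths of 1.91 Å for O1-C3 and 2.66 Å for C3-Br5 at the transition state. The product has O1-C3 measuring 1.48 Å at the path's product end. How do these three atoms line up? The optimised saddle point has an angle O1-C3-Br5 of 165° at the saddle.

For the extent of bonding, GFN2-xTB gave the Wiberg bond orders and the charges. How much bonding do the forming and the breaking bond each have at the transition state? The computed structure carries an O1-C3 bond order of 0.39 in the transition structure beside a C3-Br5 bond order of 0.36. The link between the ring and the oxygen is drawn single on both sides. The calculation assigns it a C6-O1 bond order of 1.31.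

Which partner gives up electrons? The substrate has given up charge at the saddle point, and the fluorobenzyl bromide has taken up charge at the transition state.

How high is the step? For the energies, values are gas-phase free energy (Grimme's treatment of low modes, 298 K, 1 atm), measured from the partners' complex, if nothing else is said. Both geometries and energies stem from a neural network potential, OrbMol v2. The calculation gives this step a 19.2 kcal/mol barrier. The path was followed from a single starting conformer. The potential imitates ωB97M-V in def2-TZVPD.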